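At the reactant end of the path stand two partners: a six-membered ring with a methyl group on it, and a small alkene that carries an amide group. The reaction as drawn is `C[c:10]1[n:8][cH:11][cH:1][n:9][n:6]1.NC(=O)[CH:7]=[CH2:4]>>C[C@:10]12[N:8]=[CH:11][C@H:1]([N:9]=[N:6]1)[CH2:4][C@@H:7]2C(N)=O`.

As drawn, from left to right, this step is a Diels-Alder reaction of an azine with an alkene.

Read the ring atom by atom. C10 carries the methyl group and sits between N8 and N6. From N8 the ring runs on to C11, then C1, then N9, and N9 is bonded to N6, which is bonded back to C10. That makes three nitrogens and three carbons in the ring, and only C11 and C1 carry a hydrogen. C10 and C1 sit opposite each other, three bonds apart whichever way you count. In the alkene, C7 carries the amide group and C4 is the methylene end.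

The drawing tells you what has to happen. Two bonds form, C10-C7 and C1-C4, and no bond breaks. C7-C4 drops to a single bond. In the product, C10 and C1 are joined by three bridges of two atoms each: C7 and C4, N6 and N9, N8 and C11. N6-N9 and N8-C11 are drawn there as double bonds, and C10-N6, N9-C1, C10-N8 and C11-C1 as single bonds. As drawn, the amide-bearing carbon C7 ends up bonded to the methyl-bearing carbon C10, and the methylene end C4 ends up bonded to C1. Both C10 and C1 then carry four single bonds.

For anyone planning this reaction, some things stay open. Where on the path does the transition state lie? How high is it? Does the bond change run in one stage or in more?

For the numbers ahead, the level is B3LYP-D3(BJ)/def2-SVP in the gas phase and the energies are given in electronic energy, unless something else is named; a barrier is counted from the complex of the two partners. The bond orders are of Wiberg's kind, in the IAO basis and the charges are IAO charges.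

Watch the two gaps that have to become bonds, C10 to C7 and C1 to C4. 25% into the stretch of the path in which the bonds change, the electronic energy at B3LYP-D3(BJ)/def2-SVP in the gas phase stands at 15.9 kcal/mol above the complex of the two partners; C10-C7 is 2.47 Å long (bond order 0.11), C1-C4 is 2.39 Å long (0.13).

Now to the top of the climb. The transition state lies at 55% of the stretch of the path in which the bonds change. Judged by how far the bond changes have come, the transition state is central. The next thing a chemist asks about is its height. The calculation finds a barrier of 23.1 kcal/mol in electronic energy above the complex of the two partners at B3LYP-D3(BJ)/def2-SVP in the gas phase. Beside it stands a barrier of 23.9 kcal/mol in electronic energy above the complex of the two partners at ωB97M-V/def2-TZVP//B3LYP-D3(BJ)/def2-SVP in the gas phase.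

Does the bond change come in one stage or in more? Along the path the bonds change in one stage. And where along that stretch does each new bond reach the middle of its change? C10-C7 reaches half of its change at 62% of the stretch of the path in which the bonds change, and C1-C4 reaches half of its change at 56% of that stretch.

Now the product side of the transition state, with the eye on the same two new bonds, C10-C7 and C1-C4. 97% into the stretch of the path in which the bonds change, the electronic energy at B3LYP-D3(BJ)/def2-SVP in the gas phase stands at 0.6 kcal/mol above the complex of the two partners; C10-C7 is 1.75 Å long (bond order 0.83), C1-C4 is 1.62 Å long (0.91). The point at 97% of that stretch is not the path's end: its energy stands 6.1 kcal/mol above the minimum at the product end of the path. The step has a reaction energy in electronic energy between the minima at the two ends of the path at B3LYP-D3(BJ)/def2-SVP in the gas phase that comes to -5.5 kcal/mol. For steps of this kind the more reliable ωB97M-V/def2-TZVP puts the reaction energy about 6 kcal/mol lower than B3LYP-D3(BJ)/def2-SVP does, which would make it about -12 kcal/mol for this step.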